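`C/[CH:4]=[N:2]\[CH:3](O)[N:7](C)C`

As drawn, C3 carries a hydroxyl group, a hydrogen and the dimethylamino nitrogen N7, C4 carries a methyl group and a hydrogen, and N2 links these two carbons: `C/[CH:4]=[N:2]\[CH:3](O)[N:7](C)C>>C[CH:4](/[N:2]=[CH:3]/O)[N:7](C)C`. A carbon-nitrogen bond forms, a carbon-nitrogen bond breaks, a carbon-nitrogen single bond becomes a double bond and a carbon-nitrogen double bond becomes a single bond: this pattern the step shares with the other members of its class, steps that start from one molecule, all from a public data set, all recomputed alike. In the steps of one class the same bonds change and the same ones share an atom; the members have at most 10 non-hydrogen atoms. The starting molecule is an imine, with C4 double-bonded to N2 and N2 single-bonded to C3. C3 is a saturated carbon with three heteroatoms on it: N2, N7 and the oxygen of the hydroxyl group. N7 bears two methyl groups and has no hydrogen on it. The atom that changes its carbon partner is N7: the C3-N7 bond breaks and the N7-C4 bond forms, carrying the dimethylamino group from C3 to C4, the two carbons on either side of N2. The C4-N2 bond drops to a single bond, and the C3-N2 bond rises to a double bond. At the saddle point the reacting atoms C3, N2, C4 and N7 form a ring of four atoms. In the product C4 is a saturated carbon bearing N7, while C3 has become the doubly bonded carbon of a new imine unit with its hydroxyl group on it. On geometries from B3LYP-D3(BJ)/def2-SVP throughout: electronic energies in the gas phase, with barriers from the minimum at the reactant end of the path. At B3LYP/def2-SVP this step's barrier is 49.1 kcal/mol, at B3LYP-D3(BJ)/def2-SVP 47.9 kcal/mol: a move by -1.2 kcal/mol. The class's own record, 116 steps computed alike: a median move of -0.7 kcal/mol, eight of ten from -2.3 kcal/mol to 0.0 kcal/mol: this step lies inside that span. Here the allowance outweighs the class's median move, -0.7 kcal/mol; take the barrier at B3LYP/def2-SVP of a next step computed alike and add the median of its class; the barrier at B3LYP-D3(BJ)/def2-SVP should lie within 1.6 kcal/mol of that: the sum lay that near in eight of ten or more of the steps counted. With nothing added this step's barriers at B3LYP/def2-SVP and at B3LYP-D3(BJ)/def2-SVP lie 1.2 kcal/mol apart; once the median is added the distance is 0.5 kcal/mol (the sum: 48.4 kcal/mol): within the allowance. The 116 steps counted include this step.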